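How high is the saddle point of this step, and what does the structure at that point look like?

The reaction as drawn: `C[C:1]#[CH:6].Fc1ccccc1[S:5][OH:7]>>C/[CH:1]=[CH:6]/[S@@:5](c1ccccc1F)=[O:7]`.

As drawn, from left to right, this step is a syn addition of a sulfenic acid to an alkyne over five centres, giving the vinyl sulfoxide.

Partner A is `[CH:6]#[C:1]C`, which bears C1 and C6, and partner B is `[OH:7][S:5]c1ccccc1F`, which bears S5, O7 and H7.

Reading the drawing: C1 carries the methyl group and C6 carries its own hydrogen, so the two ends of the triple bond differ. S5 carries the fluorinated benzene ring, with the fluorine on the ring carbon next to the one bonded to sulfur, and O7 sits between S5 and H7. Two bonds form, C1-H7 and C6-S5, and O7-H7 breaks. The C1-C6 triple bond is drawn as a double bond in the product, and O7 stays on sulfur as the sulfoxide oxygen, with S5-O7 going from a single to a double bond.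

Open questions: do these changes run through one saddle point, or does an intermediate lie between them? Which partner hands charge to which? What does it cost to bend each partner into shape?

Start with the path. The path runs in one stage, and along the path O7-H7 and C1-H7 change together. The optimised saddle-point structure has lengths of 1.42 Å for C1-H7 and 2.37 Å for C6-S5 and 1.19 Å for O7-H7 at the transition state. The two ends of the path give the scale, with O7-H7 at 0.98 Å at the reactant end of the path, C1-H7 at 1.10 Å at the product end of the path and C6-S5 at 1.81 Å.

The bond orders are of Wiberg's kind, in the IAO basis and the charges are IAO charges, at B3LYP-D3(BJ)/def2-SVP. How far has each bond come at the saddle point? C1-H7 has covered 40% of the way to its product bond order at the transition state, C6-S5 has covered 43% of the way to its product bond order and O7-H7 has covered 41% of the way to its product bond order. The transition state is central, and the calculation assigns it a synchronicity of 0.98 at the transition state.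

Now the electrons. The frontier orbitals of the separate partners come in here: the gap from the HOMO of partner B to the LUMO of partner A at B3LYP-D3(BJ)/def2-SVP, 7.3 eV, is larger than the gap from the HOMO of partner A to the LUMO of partner B at B3LYP-D3(BJ)/def2-SVP, 6.6 eV. At the saddle point itself, partner B has given up 0.12 e of charge at the transition state, and partner A has taken up 0.12 e of charge at the transition state.

Next, the cost of the shape. Energies are given in free energy (low modes after Grimme, 1 atm) at ωB97M-V/def2-TZVP//B3LYP-D3(BJ)/def2-SVP in the gas phase and a barrier is counted from the complex of the two partners, unless something else is named. For the bending, the electronic distortion energy of partner B at B3LYP-D3(BJ)/def2-SVP in the gas phase, 22.8 kcal/mol, is larger than that of partner A, 17.8 kcal/mol. Set against the attraction of the bent partners, the 17.8 kcal/mol of electronic energy to distort partner A, the 22.8 kcal/mol of electronic energy to distort partner B and the electronic interaction energy of -29.4 kcal/mol between them add up to the barrier of 11.2 kcal/mol in electronic energy above the separated molecules at B3LYP-D3(BJ)/def2-SVP in the gas phase.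

How high is the saddle point, then? The calculation gives a barrier of 22.8 kcal/mol above the complex of the two partners, in free energy (low modes after Grimme, 1 atm) at ωB97M-V/def2-TZVP//B3LYP-D3(BJ)/def2-SVP in the gas phase. And where does the step end? Computed over the whole path, it has a reaction energy of -17.8 kcal/mol between the minima at the two ends of the path, in free energy (low modes after Grimme, 1 atm) at ωB97M-V/def2-TZVP//B3LYP-D3(BJ)/def2-SVP in the gas phase.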